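This case opens at the reactant end of the path, with two molecules drawn apart and each bond as written: `CC/[CH:6]=[N+:9](/C)[O-:5].N#C/[CH:2]=[CH:8]\C#N>>CC[C@@H:6]1[N:9](C)[O:5][C@H:8](C#N)[C@@H:2]1C#N`. The step drawn here, read from left to right, is a 1,3-dipolar cycloaddition of a nitrone to an alkene.

In the nitrone, three atoms in a row take part: C6, N9 and O5. C6 bears an ethyl group and one hydrogen and is joined to N9 by a double bond. N9 bears a methyl group and a formal positive charge, and O5, bonded to N9 alone, bears a formal negative charge. In the alkene, C2 and C8 are joined by a double bond, and each of them carries one hydrogen and one cyano group.

On the right of the arrow, C6 is bonded to C2 and O5 to C8, so two bonds form, C6-C2 and O5-C8, and a ring of five atoms closes, running C6, N9, O5, C8, C2. C6-N9 drops to a single bond, and C2-C8 drops to a single bond as well. N9-O5 is drawn as a single bond on both sides of the arrow. The ring keeps the ethyl group on C6, the methyl group on N9 and one cyano group on each of C2 and C8, and the drawn product carries neither formal charge. The transition state on this path is the exo one, with the cyano group as the reference group.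

What the drawing leaves open is how high the path climbs between these two ends, and where along it the summit lies. Unless the sentence names something else, read every energy as electronic energy at B3LYP-D3(BJ)/def2-SVP in the gas phase and every barrier as measured from the complex of the two partners. The bond orders are of Wiberg's kind, in the IAO basis and the charges are IAO charges.

The atoms to watch are the pair C6 and C2 and the pair O5 and C8. 3% of the way along the stretch of the path in which the bonds change, the electronic energy at B3LYP-D3(BJ)/def2-SVP in the gas phase lies 3.5 kcal/mol above the complex of the two partners; C6-C2 measures 2.75 Å (bond order 0.07), O5-C8 measures 2.45 Å (0.10).

Where on the path does the transition state lie? The transition state is reached at 54% of the stretch of the path in which the bonds change. What do C6-C2 and O5-C8 measure there? 54% of the way along the stretch of the path in which the bonds change, the electronic energy at B3LYP-D3(BJ)/def2-SVP in the gas phase lies 13.4 kcal/mol above the complex of the two partners; C6-C2 measures 2.13 Å (bond order 0.43), O5-C8 measures 2.00 Å (0.42).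

How high is the barrier? The calculation gives a 13.4 kcal/mol barrier at B3LYP-D3(BJ)/def2-SVP in the gas phase, in electronic energy, above the complex of the two partners. Beside it stands a 15.3 kcal/mol barrier at ωB97M-V/def2-TZVP//B3LYP-D3(BJ)/def2-SVP in the gas phase, in electronic energy, above the complex of the two partners.

How far have the forming bonds come at the saddle point, on the scale of bond order? At the transition state the two forming bonds stand, on average, at 43% of their change in bond order; under 40% counts as early and over 60% as late, so it is central; the per cent of the stretch measures something else, the place on the way. Along the path the bonds change in one stage.

Then C6-C2 and O5-C8 come back into view. 99% of the way along the stretch of the path in which the bonds change, the electronic energy at B3LYP-D3(BJ)/def2-SVP in the gas phase lies 7.9 kcal/mol below the complex of the two partners; C6-C2 measures 1.63 Å (bond order 0.89), O5-C8 measures 1.53 Å (0.88).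

At 99% of that stretch the path is not yet at its end: the energy there lies 4.4 kcal/mol above the minimum at the product end of the path. The step as drawn comes with a reaction energy of -12.3 kcal/mol at B3LYP-D3(BJ)/def2-SVP in the gas phase, in electronic energy, between the minima at the two ends of the path.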